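`C[C:7]#[N+:2][C-:8](CC#N)[CH:9]=[CH2:5]>>C[C:7]1=[N:2][C:8](CC#N)=[CH:9][CH2:5]1`

`CO[C-:8]([CH:9]=[CH2:5])[N+:2]#[C:7]C>>CO[C:8]1=[CH:9][CH2:5][C:7](C)=[N:2]1`

The two reactions shown share their class: either one, taken from left to right as drawn, is a 1,5-electrocyclisation of a C-vinyl nitrile ylide.

The cyanomethyl member and the methoxy member share one open chain on the left-hand side: C7, bearing a methyl group, is triply bonded to N2, N2 is bonded to C8, C8 to C9, and C9 is doubly bonded to the methylene end C5, with a formal positive charge on N2 and a formal negative charge on C8. The right-hand side of each is a five-membered ring with one nitrogen and no formal charges. In both members C7-C5 is the new bond that closes this ring; no bond breaks. C9-C5 drops to a single bond, C8-C9 rises to a double bond, and C7-N2, drawn triple on the left-hand side, is drawn double on the right-hand side. The one changed group stands on C8, an atom whose bonds change, on both sides: cyanomethyl in the cyanomethyl member, attached through its methylene carbon, and methoxy in the methoxy member, attached through oxygen.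

Lower means more negative or less positive, and a lower member is named only where the two differ by more than 1.0 kcal/mol; a reaction energy is, for both members, the difference between the reactant and the product, each at its lowest located minimum, left-hand side subtracted from right-hand side; reactants and products keep the structures optimised at B3LYP-D3(BJ)/def2-SVP, at whichever level their energy is computed; what is compared throughout is the electronic reaction energy in the gas phase. At B3LYP/def2-SVP the cyanomethyl member shows a reaction energy of -43.2 kcal/mol, the methoxy member one of -44.9 kcal/mol; the difference comes to 1.7 kcal/mol, and the lower value belongs to the methoxy member. At B3LYP-D3(BJ)/def2-SVP the reaction energy of the cyanomethyl member is -43.8 kcal/mol and that of the methoxy member -45.8 kcal/mol, so that the methoxy member lies 2.0 kcal/mol lower. Subtracting the cyanomethyl member's reaction energy from the methoxy member's gives the energy of a formal exchange: the methoxy member's reaction forwards, the cyanomethyl member's backwards. As the level changes, the cyanomethyl member's reaction energy shifts by -0.6 kcal/mol, the methoxy member's by -0.9 kcal/mol; the difference was -1.7 kcal/mol and becomes -2.0 kcal/mol: a change of 0.3 kcal/mol. For 112 pairs from 98 reactions of the class, a reaction energy shifts by 0.9 kcal/mol in the median, a difference by 0.5 kcal/mol (sizes only); eight in ten differences change by 1.0 kcal/mol at most; a lower member is named at B3LYP/def2-SVP in 85 pairs; at B3LYP-D3(BJ)/def2-SVP that member stays lower in 77, gives way in none, and the call is too close in 8; this pair is part of that count. For a pair of the class that was not counted, carry the difference at B3LYP/def2-SVP over unchanged; eight times out of ten the difference at B3LYP-D3(BJ)/def2-SVP lies within 1.0 kcal/mol of that; of the 85 ranked pairs the ranking survives in 77; single reaction energies are shifted more, but less than twice as much: 0.9 kcal/mol against 0.5 kcal/mol in the median; the 1.0 kcal/mol reflects how the differences scatter, not how accurate either level is. In this pair the difference changes by 0.3 kcal/mol, within the rule's 1.0 kcal/mol; the ranking is the same both times: the methoxy member lies lower at B3LYP/def2-SVP and at B3LYP-D3(BJ)/def2-SVP.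

How often such an estimate holds was counted on some computed cases of the class; for further cases it may hold less often.

With the geometries unchanged, a better level, ωB97M-V/def2-TZVP, gives reaction energies of -53.9 kcal/mol for the cyanomethyl member and -54.4 kcal/mol for the methoxy member. By those values the two reaction energies are too close to rank.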